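Which bonds change in the step `O=c1o[cH:4][cH:2][cH:3][cH:1]1.N#Cc1ccc([CH:9]=[CH2:5])cc1>>N#Cc1ccc([C@@H:9]2[C@H:1]3C(=O)O[C@H:4]([CH:2]=[CH:3]3)[CH2:5]2)cc1`, and what barrier does the calculation give for it?

The step drawn here, read from left to right, is a Diels-Alder reaction of a 2-pyrone with an alkene.

Two bonds have to be made, C1-C9 and C4-C5; none is broken outright, and the remaining changes are changes of bond order. In the pyrone ring, C1-C3 drops to a single bond, C2-C4 drops to a single bond and C3-C2 rises to a double bond. In the alkene, C9-C5 drops to a single bond.

The pyrone is a ring of six atoms: the carbonyl carbon, the ring oxygen, C4, C2, C3 and C1. The carbonyl carbon is bonded to the ring oxygen and to C1, and the ring oxygen is bonded to C4. Each of C1, C3, C2 and C4 bears one hydrogen. The alkene is a styrene: C5 is a methylene end with two hydrogens, and C9 bears one hydrogen and a phenyl ring, which carries a cyano group para to C9. C1, next to the carbonyl carbon, meets C9, the carbon with the aryl ring. C4, next to the ring oxygen, meets the methylene end C5.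

The product holds a new carbocycle through C1, C9, C5, C4, C2 and C3, and the carbonyl carbon and ring oxygen stand as a lactone bridge from C1 to C4. C1 now bears C9, C3, the carbonyl carbon and one hydrogen; C4 bears C5, C2, the ring oxygen and one hydrogen; C9 bears C1, C5, the aryl ring and one hydrogen; C5 bears C9, C4 and two hydrogens.

Geometries from B3LYP-D3(BJ)/def2-SVP; on them electronic energies in the gas phase, barriers from the separated molecules. This step's barrier is 13.6 kcal/mol at B3LYP-D3(BJ)/def2-SVP and 18.3 kcal/mol at ωB97M-V/def2-TZVP: it moves by +4.7 kcal/mol. That move has a median of +4.8 kcal/mol in its class (36 steps computed alike) and runs from +3.9 kcal/mol to +6.6 kcal/mol in eight of ten: this step lies inside that span. The barrier at B3LYP-D3(BJ)/def2-SVP with the class's median added came within 1.8 kcal/mol of the barrier at ωB97M-V/def2-TZVP in eight of ten or more of these steps: allow for as much on a next step of the class. For this step the sum is 18.4 kcal/mol and the barrier at ωB97M-V/def2-TZVP 18.3 kcal/mol: 0.1 kcal/mol apart, within the allowance; without the median added the miss is 4.7 kcal/mol; this step is itself among the 36 steps counted.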